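The cyclobutane ring, the sulfur link to the quinoline and the trifluoromethyl group on that quinoline remain untouched on both sides of the step. The step reads `[Au+:4]<-1(<-[CH:6]#[C:2]1CN[C:3](=[O:1])C1(Sc2ccnc3c2cc(cc3)C(F)(F)F)CCC1)<-[P:5](c1ccccc1)(c1ccccc1)c1ccccc1>>[Au:4](/[CH:6]=[C:2]1/[O:1][C:3](=[NH+]C1)C1(CCC1)Sc1ccnc2c1cc(C(F)(F)F)cc2)<-[P:5](c1ccccc1)(c1ccccc1)c1ccccc1`. The step is the attack of an amide oxygen on an alkyne bound to gold. The metal Au4 carries the alkyne C6-C2 side-on, with hydrogen on the terminal carbon C6, and at the start Au4 carries triphenylphosphine. Energies and structures are those of the neural network potential OrbMol v2. A methylene and the amide nitrogen lead from C2 to the carbonyl carbon C3, which bears O1, and the cyclobutane carbon sits on C3. As drawn, C2-O1 forms while Au4-C2 breaks. The whole carries a single positive charge, and the counterion was left out.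

The forecaster was given the drawing, the kind of step, the method and a note on the starting form, and no number. The forecaster took the phosphine as a strong, fairly soft donor, which left the gold fragment a moderately electrophilic cation holding the terminal alkyne unevenly. It reasoned that a shorter bond to C6 and a longer one to C2 left C2 with more positive character, and it placed the attack there. It judged O1 a good neutral nucleophile, with the tether offering an exo closure at a reasonable angle, and it charged the cost to slipping gold towards C6, bending the alkyne and bringing the amide into the correct conformation. It gave the quaternary carbon a small helping role, set against some crowding next to C3, and treated the quinoline as a spectator. It weighed the passage of charge from the large gold complex to a compact protonated oxazoline ring, well stabilised by oxygen and nitrogen donation, and it looked for a modest barrier and moderate exothermicity, with a strong gold-vinyl sigma bond and a carbon-oxygen bond taking the place of the alkyne pi bond. It pictured a fairly early saddle point, with C2-O1 still long and Au4-C2 stretched well beyond its starting value.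

C2-O1 passes from 2.08 Å at the top to 1.47 Å at the finish. Au4-C2 measures 2.78 Å at the top, against 2.32 Å at the outset and 3.01 Å at the finish. At the top Au4-C6 comes to 2.11 Å; it is 2.24 Å at the outset and 2.06 Å at the finish. The angle Au4-C6-C2 moves from 78° through 109° at the top to 125°. At the top C6-C2 measures 1.25 Å; it is 1.22 Å at the outset and 1.31 Å at the finish. At the top O1-C3 comes to 1.23 Å; it is 1.21 Å at the outset and 1.29 Å at the finish. The angle P5-Au4-C6 is 174° at the top and 173° at the finish. OrbMol v2 approximates ωB97M-V/def2-TZVPD, and a small network taught at that level on similar steps corrected its electronic energies. The product ring joins O1, C3, the nitrogen, the methylene and C2, and gold stays bonded to C6 as a vinyl group. Barriers count from the starting minimum, as gas-phase electronic energy, except where stated. The path makes a climb of 6.5 kcal/mol in electronic energy to the saddle point. The barrier belongs to one starting conformer. The step also presents a barrier that comes to 6.4 kcal/mol in free energy (298 K, one atmosphere, low modes after Grimme). The thermal terms stem from the uncorrected potential. The step ends 7.7 kcal/mol below its start in electronic energy, and in free energy at 298 K the end lies at -5.9 kcal/mol against the start.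

On the barrier in electronic energy the forecaster gave 10.0 kcal/mol, which is 3.5 kcal/mol too high. On the end minus the start in electronic energy the forecaster offered -13.0 kcal/mol, which is 5.3 kcal/mol too low. The forecast of 2.08 Å for C2-O1 at the transition state met the computed value. For Au4-C2 at the transition state the forecast came to 2.60 Å, 0.18 Å too short.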